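Two ring carbons of `C[Si](C)(C)[c:7]1[cH:5][cH:3]c(=O)o[cH:8]1` are the ones to watch. C8 sits between the ring oxygen and C7, and C7 bears the trimethylsilyl group. C3 sits next to the carbonyl carbon and has C5 on its other side. The partner `[CH:4]#[CH:6]` carries one hydrogen on each of C4 and C6, and nothing else. As drawn, the step is `C[Si](C)(C)[c:7]1[cH:5][cH:3]c(=O)o[cH:8]1.[CH:4]#[CH:6]>>C[Si](C)(C)[C:7]1=[CH:5][C@@H:3]2C(=O)O[C@H:8]1[CH:6]=[CH:4]2`. The step drawn here, read from left to right, is a Diels-Alder reaction of a 2-pyrone with an alkyne. Two bonds form, C3-C4 and C8-C6. In the drawn product, C5-C7 rises to a double bond, C3-C5 and C7-C8 drop to a single bond, and the triple bond C4-C6 is drawn as a double bond.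

The forecaster pictured a concerted six-electron closure, so the path should run in one stage with a single transition state. It reasoned, mistakenly, that the lone pair of the ring oxygen would push electron density onto C8, when resonance in fact sends that density to C7 and C3. It thought, also mistakenly, that C3, next to the carbonyl, would be comparatively electron-poor, when C3 is the more electron-rich end of this diene and C8 the electron-poor one. The forecaster concluded that C8-C6 would change before C3-C4. The forecaster argued that the ring would have to give up its delocalization. It reasoned that the alkyne would be a poor partner with no activating group, so the barrier should lie above that of a simple diene with an activated partner. The forecaster assumed that the reaction would be moderately exothermic, so the transition state should sit near the middle of the path.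

Now the path itself. What follows is electronic energy at B3LYP-D3(BJ)/def2-SVP in the gas phase wherever nothing else is named, with each barrier counted from the complex of the two partners. By bond order is meant the Wiberg bond order in the IAO basis, by charge the IAO charge. On the climb, C3-C4 and C8-C6 are the bonds to watch: 26% into the stretch of the path in which the bonds change, the electronic energy at B3LYP-D3(BJ)/def2-SVP in the gas phase stands at 20.2 kcal/mol above the complex of the two partners; C3-C4 is 2.41 Å long (bond order 0.16), C8-C6 is 2.34 Å long (0.18).

Where does the transition state lie? The transition state comes at 41% of the stretch of the path in which the bonds change. The blind forecast that the transition state would be central does not hold: judged by how far the bond changes have come at the transition state, 34% on average (under 40% early, over 60% late), the transition state is early; the per cent of the stretch says where it lies on the way, which is another measure.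

How high is the climb? The calculation gives a 26.5 kcal/mol barrier in electronic energy above the complex of the two partners at ωB97M-V/def2-TZVP//B3LYP-D3(BJ)/def2-SVP in the gas phase. The path itself has a 23.5 kcal/mol barrier in electronic energy above the complex of the two partners at B3LYP-D3(BJ)/def2-SVP in the gas phase. The blind forecast of 28.0 kcal/mol for the barrier in electronic energy above the complex of the two partners at B3LYP-D3(BJ)/def2-SVP in the gas phase lies 4.5 kcal/mol over the calculated value.

Do the bonds change in one go or in separate stages? The blind forecast that the path would run in one stage holds: along the path the bonds change in one stage.

And how do C3-C4 and C8-C6 compare along the way? C8-C6 is half changed at 50% of the stretch of the path in which the bonds change, and C3-C4 is half changed at 53% of that stretch. Now the sequence: the blind forecast that C8-C6 would change before C3-C4 along the path stays open: the calculation does not settle it.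

C3-C4 and C8-C6 are worth one more look: 98% into the stretch of the path in which the bonds change, the electronic energy at B3LYP-D3(BJ)/def2-SVP in the gas phase stands at 23.7 kcal/mol below the complex of the two partners; C3-C4 is 1.68 Å long (bond order 0.91), C8-C6 is 1.59 Å long (0.95). The point at 98% of that stretch is not the path's end: its energy stands 10.9 kcal/mol above the minimum at the product end of the path. The step comes with a reaction energy in electronic energy between the minima at the two ends of the path at B3LYP-D3(BJ)/def2-SVP in the gas phase that comes to -34.6 kcal/mol.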